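`COC(=O)[C:3]1=[C:5](c2ccoc2)[C@@H:1]2CC[C@H:6]1[C:8]2=[O:9]`

The bonds that have to break are C1-C8 and C6-C8, in this reaction: `COC(=O)[C:3]1=[C:5](c2ccoc2)[C@@H:1]2CC[C@H:6]1[C:8]2=[O:9]>>COC(=O)[C:3]1=[CH:6]CC[CH:1]=[C:5]1c1ccoc1.[C-:8]#[O+:9]`. The step drawn here, read from left to right, is a cheletropic loss of carbon monoxide from a cyclic ketone to a diene. The molecule on the left is a bridged bicyclic ketone. Its carbonyl carbon, C8, forms a one-atom bridge between C1 and C6, and O9 is double-bonded to it. C1 and C6 are stereocentres as drawn, and each carries one hydrogen. Two methylene groups link these two carbons on one side, and the double-bonded pair C5 and C3 links them on the other, with C5 attached to C1 and C3 attached to C6. C3 carries a methyl ester group. C5 carries a furan ring, joined through a furan carbon that has no bond to the furan oxygen. On the right stand two molecules. One is carbon monoxide, made of C8 and O9, drawn with a triple bond, a negative charge on C8 and a positive charge on O9. The other is a six-membered carbocycle of C1, C5, C3, C6 and the two methylene carbons. In it, C1-C5 rises to a double bond, C3-C6 rises to a double bond, and C5-C3 drops to a single bond. The ester-bearing C3 and the furan-bearing C5 are the inner carbons of the diene, and C1 and C6 are its ends. Every structure stays as optimised in the gas phase; a solvent model changes the energy alone; the barriers told here are electronic energies, all at B3LYP-D3(BJ)/def2-SVP; barriers are heights above the reactant at its lowest located minimum. This step has a barrier of 40.5 kcal/mol in a conductor-like polarizable continuum model of acetonitrile and one of 41.3 kcal/mol in the SMD (solvation model based on density) continuum model of acetonitrile: a change of +0.8 kcal/mol. In the class as counted, 453 steps, this change of model moves the barrier by +1.3 kcal/mol in the median; +1.0 kcal/mol to +2.1 kcal/mol covers eight of ten steps; this step belongs to those counted and lies below that span. When a further step of the class is taken up, the class's rule gives that step's barrier in the SMD model of acetonitrile as the one in the conductor-like model of acetonitrile plus 1.3 kcal/mol; the margin on that is 0.8 kcal/mol (so far does the span reach from its median); what the margin covers is the shift's spread among the counted steps, not a model's error; with 0.8 kcal/mol of margin on 1.3 kcal/mol, eight cases of ten share the sign of the shift, while its size runs from +1.0 kcal/mol to +2.1 kcal/mol. On the present step 40.5 kcal/mol plus 1.3 kcal/mol comes out at 41.8 kcal/mol, and the calculation in the SMD model of acetonitrile has 41.3 kcal/mol; the gap, 0.5 kcal/mol, lies inside the margin; with nothing added the gap would be 0.8 kcal/mol; the margin goes by the span's longer side, so a step past the end that lies nearer the median may still be inside it.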